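A: `[O-:12][NH+:7]=[CH2:5].C=[CH2:11]>>C=[CH:11][O:12][NH:7][CH3:5]` is the first reaction, and `[H]/N=[C:6](\C)[OH:8].C=[C:13]=[O:2]>>[H]/N=[C:6](\C)[O:2][C:13](=C)[OH:8]` is the second reaction.

B: Take the first reaction and begin at N7, the atom with the plus charge.

A: N7 carries a hydrogen and sits between C5 and O12. C5 is a methylene end joined to N7 by a double bond, and O12 is an oxygen with a negative charge. Across the plus sign stands ethene, a carbon-carbon double bond with hydrogens on its carbons; C11 is one of those carbons, and it holds H11.

B: Name the changes at C11.

A: C11-H11 breaks and C11-O12 forms. H11 lands on C5, where C5-H11 forms, and C5-N7 drops to a single bond. The reacting atoms C5, N7, O12, C11 and H11 form a ring of five atoms at the transition state.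

B: Read the product around O12.

A: O12 now links C11 and N7. C11 keeps its double bond to the other ethene carbon, which leaves a vinyl group on the oxygen. N7 keeps its hydrogen, and C5 ends as a methyl group on N7. The product reads as a chain from the old ethene through C11, O12 and N7 to C5, and it carries no formal charge. All barriers here stand at ωB97M-V/def2-TZVP on geometries from B3LYP-D3(BJ)/def2-SVP in the gas phase; each barrier is counted from the separated molecules. A frequency calculation at B3LYP-D3(BJ)/def2-SVP gives the zero-point and thermal terms; the temperature is 298.15 K. For the first reaction, in kcal/mol: 48.9 in electronic energy, 48.3 with zero-point energy, 47.2 as an enthalpy, 58.6 as a free energy (harmonic, 1 atm), 56.7 as a free energy (low modes after Grimme, 1 M).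

B: Move to the second reaction and look at C6, with its methyl group.

A: C6 holds that methyl group, a double bond to a nitrogen that carries a hydrogen, and the hydroxyl oxygen O8. Across the plus sign stands a ketene: C13 sits in the middle, double-bonded to a methylene end on one side and to O2 on the other.

B: Follow O8 and its hydrogen.

A: O8 moves with its hydrogen: C6-O8 breaks and C13-O8 forms. O2 goes the other way: C6-O2 forms and C13-O2 drops to a single bond. The reacting atoms C6, O8, C13 and O2 form a ring of four atoms at the transition state.

B: Read the product around O2.

A: O2 now bridges C6 and C13. C6 keeps its methyl group and its double bond to nitrogen. C13 keeps the double bond to the methylene end and bears the hydroxyl group of O8. The chain of the product runs from the nitrogen through C6 and O2 to C13. The second reaction's barrier in kcal/mol: electronic energy 50.6; with zero-point energy 51.7; enthalpy 50.7; free energy (harmonic, 1 atm) 63.1; free energy (low modes after Grimme, 1 M) 61.5. At 298.15 K a move of the standard state from 1 atm to 1 M takes 1.9 kcal/mol (RT ln 24.46) off both free-energy barriers: two molecules become one saddle point in each reaction. Apart from the standard state, the last step moves the first reaction's barrier by 0.0 and the second's by +0.3 kcal/mol: the low modes' treatment after Grimme.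

B: Lay the drawings next to each other and look at the oxygens, O12 in the ethene drawing.

A: Each product ends with an oxygen between heavy atoms, bound to a carbon that holds a double bond to a methylene end. In the first reaction that oxygen is O12 on C11. In the second reaction it is O2 on C13. The moving unit differs: in the first reaction it is H11, going from C11 to C5, and in the second reaction it is the hydroxyl group, O8 with its hydrogen, going from C6 to C13. The hydrogens of the first reaction sit on C5, on N7 and on the ethene carbons. Those of the second reaction sit on the methyl group, on the nitrogen, on O8 and on the methylene end of the ketene. With the two drawings side by side, one or more of the bonds that form or break in the first reaction end at a hydrogen atom, in the second reaction none does; both start from two molecules and end as one; the two are paired because their electronic barriers lie within 5.0 kcal/mol, their heavy atoms within three, they share no molecule and are not of one class. In electronic energy the second reaction's barrier is the higher by 1.7 kcal/mol, in free energy (low modes after Grimme, 1 M) by 4.8 kcal/mol: the gap has grown by 3.1 kcal/mol. Zero-point energy gives -1.7, the step to enthalpy -0.1, the step to free energy -1.0 and the last step -0.3 kcal/mol to the first reaction's barrier less the second's; a plus raises the first reaction's barrier against the second's. Of the four steps zero-point energy moves the gap most; among pairs of this kind (a hydrogen at the changing bonds in one reaction alone; both from two molecules to one) chosen as this one is, computed alike, in which one step leads at all, it is that step in 57 of every 100. With zero-point energy the first reaction's barrier changes by -0.6 and the second reaction's by +1.1 kcal/mol: the lower step is the first reaction's.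

B: C11-H11 sits in the ethene partner, at the carbon that ends up bound to O12.

A: Counted off the drawings, the first reaction has seven bonds to hydrogen at its start and the second seven. Above 2,500 cm-1 the first reaction has seven modes in the two separate molecules and six at the saddle point, the second seven and seven; in both the first count equals the number of bonds to hydrogen atoms; in the first reaction one bond to hydrogen breaks, C11-H11, and one such mode is missing at the saddle point; in the second reaction none breaks and none is missing. The first reaction's zero-point step has -4.6 from the modes above 2,500 cm-1 and +4.0 kcal/mol from all other modes together, the second's +0.1 and +1.0 kcal/mol: the part of the modes above 2,500 cm-1 is the lower in the first reaction. The zero-point step is the lower where a hydrogen is among the atoms whose bonds form or break, as in 67 of 100 pairs of this kind; here every pair of the kind is counted, whichever step leads, and only the two zero-point steps are compared. The modes above 2,500 cm-1 are the stretches of the bonds to hydrogen; in the first reaction the hydrogen whose bond breaks has no such stretch at the saddle point, and that stretch's zero-point energy comes off the barrier; all other modes together close again 3.0 kcal/mol of the gap of 4.7 kcal/mol that the modes above 2,500 cm-1 put between the two zero-point steps.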